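What sits on the reacting atoms of the reaction `N/[C:2](O)=[C:3](\N)[CH:5]=O>>N[C@@H:2](O)[C:3](N)=[C:5]=O`?

The steps classed with this one are steps that start from one molecule, taken from a public data set and computed anew; they share one pattern of bonds with it: a carbon-hydrogen bond forms, a carbon-hydrogen bond breaks, a carbon-carbon single bond becomes a double bond and a carbon-carbon double bond becomes a single bond. The class takes in which changing bonds share an atom and leaves out all else in a structure; in size the members go up to 8 non-hydrogen atoms.

Which groups does the reactant carry? It is an open-chain alkene with three carbons in its chain. C2 bears an amino group and a hydroxyl group, and it is double-bonded to C3. C3 bears a second amino group and is also joined to C5. C5 is the carbon of an aldehyde group: it is double-bonded to its oxygen, and its hydrogen is H5. Among the three carbons, C5 alone bears a hydrogen.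

Which bonds change, and between which atoms? C5-H5 breaks and C2-H5 forms. C2 and C5 are both bonded to C3 and not to each other, so H5 passes from one end of the chain to the other. C3-C5 rises to a double bond and C2-C3 drops to a single bond. At the saddle point the reacting atoms C2, C3, C5 and H5 form a ring of four atoms.

What is new in the product? It is a ketene and an isomer of the reactant. C5 now bears two double bonds, one to C3 and one to oxygen, and no hydrogen. C2 is now a saturated carbon bearing the former H5. Its four substituents differ, and the drawing gives it one defined configuration.

B3LYP-D3(BJ)/def2-SVP for energies, geometries and harmonic frequencies alike, an ideal gas at 298.15 K and 1 atm; in this class one molecule passes through the saddle point, and barriers count from the minimum at the reactant end of the path. Three terms lead from the electronic barrier to the free energy of activation: zero-point energy, thermal enthalpy, and minus the temperature times the entropy, each as a change. This step's barrier: 59.9 kcal/mol in electronic energy, 56.4 kcal/mol in free energy; the correction is -3.5 kcal/mol. In the 194 steps counted for this class the median correction is -3.8 kcal/mol, four in five from -4.5 kcal/mol to -2.9 kcal/mol; this step's correction lies inside that range. For a further step of the class: its electronic barrier less 3.8 kcal/mol, margin 0.9 kcal/mol: enough in at least four of five counted steps. Checked on this step itself: 56.1 kcal/mol from the rule, 56.4 kcal/mol from the calculation, a distance of 0.3 kcal/mol, inside the margin.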